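Let us begin with what the drawing shows. The reactant is `[H]/N=N/C=C(/C)C=C`, and with labels it is `[H]/N=[N:4]/C=[C:5](/C)[CH:1]=C`. C5 is an alkene carbon that carries a methyl group and the vinyl group whose inner carbon is C1. The other end of that alkene is a carbon bearing one hydrogen, and it is bonded to N4. N4 is doubly bonded to a terminal nitrogen that holds a hydrogen. C1 and N4 are therefore separated by two atoms, C5 and the alkene carbon next to it.

Now the product, `[H]/N=[N+:4](/C=[C-:5]/C)[CH:1]=C`. The vinyl group has left C5 and sits on N4. We read two changes from this: C5-C1 breaks, and C1-N4 forms. As drawn, N4 now has a formal positive charge, with three carbon or nitrogen neighbours, and C5 has a formal negative charge and keeps only its methyl group and its alkene partner. The reactant is drawn with no formal charges at all, the product with two.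

The questions we put on the board are these. How high is the saddle point for moving a vinyl group from carbon to nitrogen? And how far does that number depend on the level at which we evaluate it?

A word on the convention before any energy: what follows is electronic energy at B3LYP-D3(BJ)/def2-SVP in the gas phase wherever nothing else is named, with each barrier counted from the minimum at the reactant end of the path. The saddle point and the minima on both sides were optimised at B3LYP-D3(BJ)/def2-SVP, and each other level is a single point on those structures.

We take the shifts before the barriers. To start with, going from B3LYP-D3(BJ)/def2-SVP to B3LYP/def2-SVP//B3LYP-D3(BJ)/def2-SVP, in electronic energy in the gas phase, moves the barrier, counted from the minimum at the reactant end of the path, by 0.1 kcal/mol, which counts as about the same. Then, going from B3LYP-D3(BJ)/def2-SVP to ωB97M-V/def2-TZVP//B3LYP-D3(BJ)/def2-SVP, in electronic energy in the gas phase, raises the barrier, counted from the minimum at the reactant end of the path, by 2.7 kcal/mol.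

Now the barriers themselves, in that order of levels. At the geometry's own level the computed result is a barrier of 74.8 kcal/mol in electronic energy above the minimum at the reactant end of the path at B3LYP-D3(BJ)/def2-SVP in the gas phase. The single point with the same basis set gives a barrier of 74.7 kcal/mol in electronic energy above the minimum at the reactant end of the path at B3LYP/def2-SVP//B3LYP-D3(BJ)/def2-SVP in the gas phase. For the remaining level we write down a barrier of 77.5 kcal/mol in electronic energy above the minimum at the reactant end of the path at ωB97M-V/def2-TZVP//B3LYP-D3(BJ)/def2-SVP in the gas phase.

The reaction energies get their own corner of the board. The calculation finds a 64.4 kcal/mol reaction energy in electronic energy between the minima at the two ends of the path at B3LYP-D3(BJ)/def2-SVP in the gas phase. Next to it we note a 64.1 kcal/mol reaction energy in electronic energy between the minima at the two ends of the path at B3LYP/def2-SVP//B3LYP-D3(BJ)/def2-SVP in the gas phase. The final entry is a 67.5 kcal/mol reaction energy in electronic energy between the minima at the two ends of the path at ωB97M-V/def2-TZVP//B3LYP-D3(BJ)/def2-SVP in the gas phase.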